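What can be read off the drawing, before any energy is known? The reaction as drawn is `CO[c:6]1[cH:2][cH:5]o[cH:4]1.Fc1ccccc1C[CH:8]=[O:7]>>CO[C:6]1=[CH:2][C@H:5]2O[C@@H:4]1[C@@H:8](Cc1ccccc1F)[O:7]2`. Two bonds form, C4-C8 and C5-O7. C4 and C5 are the two ring carbons beside the ring oxygen of `CO[c:6]1[cH:2][cH:5]o[cH:4]1`, and C4 is bonded to C6, the carbon that bears the methoxy group. C8 and O7 are the carbon and the oxygen of an aldehyde group.

The two members share that ring and differ in the aldehyde. One, `[O:7]=[CH:8]Cc1ccccc1F`, carries a 2-fluorophenyl group on the methylene beside C8, and the other, `[O:7]=[CH:8]CF`, carries a fluorine on that methylene. The change therefore sits next to a reacting atom, on the carbon bonded to C8.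

What can the structures alone say about the barrier? At most an expectation. The forecaster reasoned that a fluorine on the carbon next to C8 would pull strongly on the carbonyl and make it a better acceptor. It thought the fluorine of the 2-fluorophenyl group would hardly reach C8. The forecaster expected the cost and the attraction of the aryl arm to roughly cancel. The forecaster concluded that the fluoro member should have the lower barrier, and it guessed a size for the gap.

The setting, unless another is named: electronic energy, ωB97M-V/def2-TZVP//B3LYP-D3(BJ)/def2-SVP, the gas phase, with a barrier measured from the separated molecules. The blind forecast that the fluoro member would have the lower barrier holds: the barrier in electronic energy above the separated molecules at ωB97M-V/def2-TZVP//B3LYP-D3(BJ)/def2-SVP in the gas phase for the 2-fluorophenyl member, 17.8 kcal/mol, is higher than that for the fluoro member, 15.9 kcal/mol. As to the size, the blind forecast of 1.5 kcal/mol for the gap by which the fluoro member would lie below the other, both barriers taken in electronic energy above the separated molecules at ωB97M-V/def2-TZVP//B3LYP-D3(BJ)/def2-SVP in the gas phase, came out 0.4 kcal/mol too small, which counts as a hit. Stated from one member to the other, the barrier in electronic energy above the separated molecules at ωB97M-V/def2-TZVP//B3LYP-D3(BJ)/def2-SVP in the gas phase of the 2-fluorophenyl member lies 1.9 kcal/mol above that of the fluoro member.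

A gap in energy leaves open what the two transition states look like, and that has to be asked next. By bond order is meant the Wiberg bond order in the IAO basis, by charge the IAO charge, at B3LYP-D3(BJ)/def2-SVP. The changed group stands next to C8, and C4-C8 is the new bond at that atom. How far has it come against C5-O7 in each member? At the transition state of the 2-fluorophenyl member, C4-C8 is further along than C5-O7, and C4-C8 is further along than C5-O7 at the transition state of the fluoro member. Where on the path do the two saddle points lie? The transition state is central in both members.

What about C8 itself, the atom beside the change? The charge on C8 at the transition state of the 2-fluorophenyl member, 0.15 e, is more positive than that at the transition state of the fluoro member, 0.12 e. And the other reacting atoms, and the evenness of the bond changes? The two members are about the same in the mean share of their change in bond order that the two forming bonds have made, the charge on C4, the charge on C5, the charge on O7 and the synchronicity, all at the transition state.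

Where does the step end? The reaction energy in electronic energy between the separate, relaxed molecules of the two sides at ωB97M-V/def2-TZVP//B3LYP-D3(BJ)/def2-SVP in the gas phase for the fluoro member, -6.9 kcal/mol, is lower than that for the 2-fluorophenyl member, -5.7 kcal/mol.

One check remains: do the two members stand in the same order with the method used for the geometries? The barrier in electronic energy above the separated molecules at B3LYP-D3(BJ)/def2-SVP in the gas phase for the fluoro member, 12.6 kcal/mol, is lower than that for the 2-fluorophenyl member, 15.2 kcal/mol.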